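Which bonds have to be made and broken in `CC[C:3](CC(F)F)([CH2:1]C)[S@:9](C)=[O:6]>>CC/[C:3](CC(F)F)=[CH:1]/C.C[S:9][OH:6]`, and how high is the barrier of that step?

The step drawn here, read from left to right, is a sulfoxide syn elimination. One bond forms, H1-O6, and two break, H1-C1 and C3-S9. The reactant is one molecule, a sulfoxide. Its sulfur, S9, is a stereocentre and carries a methyl group, the doubly bonded oxygen O6 and the carbon C3. C3 is a quaternary carbon: beside S9 it bears an ethyl group, a difluoroethyl group whose end carbon carries both fluorine atoms, and C1. C1 is the methylene carbon of a second ethyl group, and it holds H1, one further hydrogen and a methyl group. Two molecules come out of the step. In the alkene, C1-C3 rises to a double bond; C3 now bears the ethyl and difluoroethyl groups, and C1 bears its methyl group and one hydrogen, with that methyl group drawn trans to the ethyl group on C3. In the second product, the former H1 sits on O6, S9-O6 drops to a single bond, and S9 bears the methyl group and O6.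

On geometries from B3LYP-D3(BJ)/def2-SVP throughout: electronic energies in the gas phase, with barriers from the reactant at its lowest located minimum. This step's barrier reads 21.7 kcal/mol at B3LYP-D3(BJ)/def2-SVP and 33.1 kcal/mol at ωB97M-V/def2-TZVP, a move by +11.4 kcal/mol. The moves of 121 steps computed alike in its class have the median +12.1 kcal/mol; eight of ten are found in the span from +10.0 kcal/mol to +14.5 kcal/mol: this step lies inside that span. Take what B3LYP-D3(BJ)/def2-SVP gives for the barrier of a next step computed alike, add the class's median, and the result estimates the ωB97M-V/def2-TZVP barrier within an allowance of 2.4 kcal/mol: eight of ten or more of the steps counted came within the allowance. Taken as it is, this step's barrier at B3LYP-D3(BJ)/def2-SVP misses the one at ωB97M-V/def2-TZVP by 11.4 kcal/mol; counting the median in, the sum is 33.8 kcal/mol, the distance 0.7 kcal/mol: within the allowance. None of the 121 steps counted is this step.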